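`Cc1ccc([N:2]=[N+:9]=[N-:4])cc1.[CH2:3]=[CH2:8]`

What changes from member to member, beside the barrier, when the group on N2 of an aryl azide is varied in its addition to ethylene?

The one position that varies is the group on N2, and five groups are tried there: 4-methylphenyl, 3-fluorophenyl, 4-cyanophenyl, 4-fluorophenyl and 4-chlorophenyl. Everything else stays fixed: the chain of three nitrogen atoms that carries this group, and the partner, ethylene. The 4-methylphenyl member serves as the drawn example: `Cc1ccc([N:2]=[N+:9]=[N-:4])cc1.[CH2:3]=[CH2:8]>>Cc1ccc([N:2]2[N:9]=[N:4][CH2:8][CH2:3]2)cc1`. The chain runs from N2, which carries the benzene ring, through the central N9 to the terminal N4. Ethylene offers C3 and C8, joined by a double bond.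

All five members share the same bond changes. Two bonds form in the same step, N2-C3 and N4-C8. Reading the drawn product, N2-N9 drops to a single bond and C3-C8 drops to a single bond, while N9 and N4 are joined by a double bond. No bond is drawn as breaking. The product holds a five-membered ring made of N2, N9, N4, C8 and C3, with C3 and C8 as its two methylene carbons. In every member the reacting atoms form a ring of five atoms at the transition state.

What differs lies outside those five atoms, on the benzene ring attached to N2. In four members the substituent stands on the ring carbon opposite the carbon bound to N2. In the remaining member the fluorine stands on a ring carbon next but one to the carbon bound to N2, as drawn in `Fc1cccc([N:2]=[N+:9]=[N-:4])c1`. The place of the substituent thus sorts the 4-methylphenyl, 4-cyanophenyl, 4-fluorophenyl and 4-chlorophenyl members into one group and leaves the 3-fluorophenyl member by itself. The atom joined to the benzene ring sorts them in a second way: a carbon in the methyl and cyano groups, a halogen in the other three. The 4-fluorophenyl and 3-fluorophenyl members differ in the place of the fluorine alone, and the 4-fluorophenyl and 4-chlorophenyl members differ in the halogen alone.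

The drawings leave several questions open. How high is the barrier in each member? How much energy lies between the two sides of the reaction? How long are the two new bonds at the transition state, and is the balance between them the same in every member?

The barrier is the first thing to settle. Unless something else is named, an energy here is an electronic energy at ωB97M-V/def2-TZVP on geometries from B3LYP-D3(BJ)/def2-SVP in the gas phase and a barrier is counted from the separated molecules. In rising order of the barrier in electronic energy above the separated molecules at ωB97M-V/def2-TZVP//B3LYP-D3(BJ)/def2-SVP in the gas phase: the 4-cyanophenyl member, 18.7 kcal/mol, and the 3-fluorophenyl member, 19.0 kcal/mol, and the 4-chlorophenyl member, 19.1 kcal/mol, and the 4-fluorophenyl member, 19.1 kcal/mol, and the 4-methylphenyl member, 19.3 kcal/mol, about the same. These values span a range of 0.6 kcal/mol between the lowest and the highest value of the barrier in electronic energy above the separated molecules at ωB97M-V/def2-TZVP//B3LYP-D3(BJ)/def2-SVP in the gas phase in the series.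

Now the reaction energy, taken member by member. For the methyl group, the calculation finds a reaction energy of -30.9 kcal/mol in electronic energy between the separate, relaxed molecules of the two sides at ωB97M-V/def2-TZVP//B3LYP-D3(BJ)/def2-SVP in the gas phase for the 4-methylphenyl member. Fluorine on the ring carbon next but one gives a reaction energy of -31.7 kcal/mol in electronic energy between the separate, relaxed molecules of the two sides at ωB97M-V/def2-TZVP//B3LYP-D3(BJ)/def2-SVP in the gas phase for the 3-fluorophenyl member. The cyano group brings a reaction energy of -32.4 kcal/mol in electronic energy between the separate, relaxed molecules of the two sides at ωB97M-V/def2-TZVP//B3LYP-D3(BJ)/def2-SVP in the gas phase for the 4-cyanophenyl member. Fluorine on the opposite ring carbon gives a reaction energy of -31.0 kcal/mol in electronic energy between the separate, relaxed molecules of the two sides at ωB97M-V/def2-TZVP//B3LYP-D3(BJ)/def2-SVP in the gas phase for the 4-fluorophenyl member. Chlorine in that place gives a reaction energy of -31.4 kcal/mol in electronic energy between the separate, relaxed molecules of the two sides at ωB97M-V/def2-TZVP//B3LYP-D3(BJ)/def2-SVP in the gas phase for the 4-chlorophenyl member.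

The remaining questions concern the saddle point itself. Charges are IAO charges and bond orders are Wiberg bond orders in the IAO basis, at B3LYP-D3(BJ)/def2-SVP. Where on the path does the saddle point stand? The transition state is early in all five members.

How do the two new bonds compare in length, group by group? Start with the methyl group: N2-C3 at the transition state of the 4-methylphenyl member, 2.15 Å, and N4-C8, 2.13 Å, are about the same. The fluorine on the ring carbon next but one comes next: N2-C3 at the transition state of the 3-fluorophenyl member, 2.17 Å, is longer than N4-C8, 2.13 Å. The cyano group brings a third case: N2-C3 at the transition state of the 4-cyanophenyl member, 2.18 Å, is longer than N4-C8, 2.12 Å. Among the halogens on the opposite ring carbon, N2-C3 at the transition state of the 4-fluorophenyl member, 2.16 Å, is longer than N4-C8, 2.12 Å, and N2-C3 at the transition state of the 4-chlorophenyl member, 2.17 Å, is longer than N4-C8, 2.12 Å.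

Does the group on the benzene ring reach the charges on the nitrogen atoms that take up the new bonds? Take N2 at the outset, the atom that bears the varied group. The optimised structures have N2 with a charge of -0.17 e at the transition state of the 4-methylphenyl member and N2 with a charge of -0.17 e at the transition state of the 3-fluorophenyl member. The other three members have N2 with a charge of -0.17 e at the transition state of the 4-cyanophenyl member, N2 with a charge of -0.17 e at the transition state of the 4-fluorophenyl member and N2 with a charge of -0.17 e at the transition state of the 4-chlorophenyl member.

And N4, the terminal atom of the chain, which takes up the bond to C8? The saddle points have N4 with a charge of -0.15 e at the transition state of the 4-methylphenyl member and N4 with a charge of -0.14 e at the transition state of the 3-fluorophenyl member. Beside these stand N4 with a charge of -0.13 e at the transition state of the 4-cyanophenyl member, N4 with a charge of -0.15 e at the transition state of the 4-fluorophenyl member and N4 with a charge of -0.15 e at the transition state of the 4-chlorophenyl member.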